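`COC(=O)O[c:8]1nc[cH:6][n:3][n:5]1.COCC[C:9]#[CH:4]`

A methyl carbonate group sits through oxygen on C8 of the six-membered ring of `COC(=O)O[c:8]1nc[cH:6][n:3][n:5]1`, and C8 stands between N5 and a further ring nitrogen; C6, across the ring from C8, carries hydrogen and stands next to N3. The partner `COCC[C:9]#[CH:4]` carries a methoxyethyl chain on C9 and hydrogen on C4, the end carbon of its triple bond. The reaction as drawn is `COC(=O)O[c:8]1nc[cH:6][n:3][n:5]1.COCC[C:9]#[CH:4]>>COCC[c:9]1[cH:6]cn[c:8](OC(=O)OC)[cH:4]1.[N:3]#[N:5]`.

As drawn, from left to right, this step is a Diels-Alder reaction of a triazine or pyridazine with an alkyne in which dinitrogen leaves in the same kinetic step. From the saddle point the path followed at this level leads down to the aromatic ring and dinitrogen and passes the bicyclic adduct's geometry without stopping at a minimum.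

The ring of the first reactant is a triazine with three nitrogens and three carbons, in which N5 and N3 are the adjacent pair of nitrogens. The second reactant is a terminal alkyne whose chain ends in a methyl ether. On the other side stand `COCC[c:9]1[cH:6]cn[c:8](OC(=O)OC)[cH:4]1`, a pyridine with one ring nitrogen and five ring carbons, and `[N:3]#[N:5]`, which is dinitrogen. Two bonds are new on the product side: C8-C4 forms between the carbonate-bearing ring carbon and the hydrogen-bearing alkyne carbon, and C6-C9 forms between the ring carbon with hydrogen and the chain-bearing alkyne carbon. C8-N5 breaks and N3-C6 breaks, which takes N5 and N3 out of the ring as a pair, and N5-N3 is the triple bond of dinitrogen. C4-C9, the triple bond of the alkyne, is a ring bond of the pyridine. There C4, with its hydrogen, stands between the carbonate-bearing C8 and the chain-bearing C9, and the nitrogen of the pyridine is the third nitrogen of the triazine, bonded to C8.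

Both levels are run on one set of geometries, from B3LYP-D3(BJ)/def2-SVP; by reaction energy is meant the difference between the separate, relaxed molecules of the two sides; electronic energies in the gas phase are used throughout. At B3LYP-D3(BJ)/def2-SVP this step's reaction energy is -100.9 kcal/mol; at ωB97M-V/def2-TZVP it is -102.0 kcal/mol: the reaction energy shifts by -1.1 kcal/mol. In this class, with 156 steps counted, the same change of level shifts the reaction energy by -2.1 kcal/mol in the median, by -3.2 kcal/mol to -1.1 kcal/mol in eight of ten; among those counted, this step lies at the upper end of that span. For a further step of this class, the estimate of the reaction energy at ωB97M-V/def2-TZVP is the value at B3LYP-D3(BJ)/def2-SVP less 2.1 kcal/mol; the margin is 1.1 kcal/mol, as far as that span reaches from the median; the margin is on the shift between the two levels alone, not on how accurate either level is. This step by the rule: -100.9 kcal/mol less 2.1 kcal/mol comes to -103.0 kcal/mol; at ωB97M-V/def2-TZVP the calculation gives -102.0 kcal/mol; 1.0 kcal/mol apart, inside the margin.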